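The groups next to the reacting atoms can be read straight off the drawing: `O=[c:5]1[o:9][c:6](-c2ccc(-c3ncco3)cc2)[n:4][s:7]1>>O=[C:5]=[O:9].c1coc(-c2ccc([C:6]#[N+:4][S-:7])cc2)n1`. As drawn, from left to right, this step is a loss of carbon dioxide from a 1,3,4-oxathiazol-2-one to a nitrile sulfide. The starting material is built on a five-membered ring with one oxygen, one sulfur, one nitrogen and two carbons. C6 carries a benzene ring, and the para position of that benzene ring carries an oxazole ring, joined through the oxazole carbon that lies between its nitrogen and its oxygen. C5 carries a carbonyl oxygen outside the ring and has O9 and S7 as its ring neighbours. C6 has O9 as one ring neighbour and N4 as the other, and N4 is linked onward to S7. No hydrogen stands on any of the five ring atoms.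

On the right of the arrow stand two separate molecules. One is carbon dioxide, made of C5, O9 and the carbonyl oxygen. The other is an open chain of C6, N4 and S7 on the benzene ring, with a positive formal charge on N4 and a negative formal charge on S7. C6-O9 breaks and S7-C5 breaks, and these two cuts open the ring. No pair of atoms that was apart on the left is joined on the right. C5-O9 rises to a double bond. C6-N4 is drawn as a double bond on the left and as a triple bond on the right. O9 ends up bonded to C5 alone, and S7 ends up bonded to N4 alone.

The two levels differ in how the energy is computed, not in the structures: the geometries are those of B3LYP-D3(BJ)/def2-SVP; electronic energies in the gas phase are used throughout; by reaction energy is meant the difference between the separate, relaxed molecules of the two sides. From B3LYP/def2-SVP to B3LYP-D3(BJ)/def2-SVP this step's reaction energy goes from 9.5 kcal/mol to 14.4 kcal/mol: the reaction energy shifts by +4.9 kcal/mol. Over 261 counted steps of this class, the median shift is +4.8 kcal/mol, with eight of ten between +4.5 kcal/mol and +5.3 kcal/mol; this step is among those counted and lies inside that span. Given a further step of the class, add 4.8 kcal/mol to the value at B3LYP/def2-SVP, and the result estimates that step's reaction energy at B3LYP-D3(BJ)/def2-SVP, usually to within 0.5 kcal/mol, as far as that span reaches from the median; that margin is on the change of level alone. Applied to this step, the rule turns 9.5 kcal/mol into 14.3 kcal/mol (plus 4.8 kcal/mol), where B3LYP-D3(BJ)/def2-SVP gives 14.4 kcal/mol, a gap of 0.1 kcal/mol, inside the margin.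

How often such an estimate holds was counted on some computed cases of the class; for further cases it may hold less often.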